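Two carbon groups sit on the reacting atoms in `N#CC[N:8]=[N+:2]=[N-:9].CN(C)C(=O)[C:3]#[CH:6]>>CN(C)C(=O)[c:3]1[n:9][n:2][n:8](CC#N)[cH:6]1`: a cyanomethyl group on N8 of the azide and a dimethylamide carbonyl group on C3 of the alkyne. As drawn, from left to right, this step is a 1,3-dipolar cycloaddition of an azide to an alkyne. The azide is a chain of three nitrogen atoms, N8, N2 and N9, with N2 at its centre. As drawn, N2 carries a formal positive charge and N9, the terminal atom, a formal negative charge, while N8 is formally neutral and is bonded to a methylene carbon. That methylene carbon bears the cyano group, whose carbon-nitrogen triple bond stands unchanged on both sides of the arrow. N2 and N9 carry no substituent. The alkyne is terminal: C6 bears one hydrogen, and C3 is bonded to the carbonyl carbon of the amide, whose nitrogen carries two methyl groups. The amide group also stands unchanged on both sides of the arrow. Two new bonds join the partners: N8-C6 forms between the substituted nitrogen of the azide and the hydrogen-bearing carbon of the alkyne, and N9-C3 forms between the terminal nitrogen and the amide-bearing carbon. Of the two possible pairings of ends, the reaction as drawn shows this one. C6-C3 is drawn as a triple bond in the alkyne and as a ring bond in the product, and N2-N9 is drawn as a double bond in the azide and as a ring bond in the product. The product holds a new five-membered ring of three nitrogen atoms and two carbon atoms, and the formal charges of the azide are absent from it. In this ring the cyanomethyl group stands on N8, the amide group stands on C3, and C6, with its hydrogen, lies between them. Gas phase, electronic energies, barriers from the separated molecules; the geometries come from B3LYP-D3(BJ)/def2-SVP. From B3LYP-D3(BJ)/def2-SVP to ωB97M-V/def2-TZVP this step's barrier goes from 11.1 kcal/mol to 16.3 kcal/mol: by +5.2 kcal/mol. The class's own record, 125 steps computed alike: a median move of +5.8 kcal/mol, eight of ten from +5.1 kcal/mol to +6.7 kcal/mol: this step lies inside that span. What to allow for on a next step of this class computed alike: 0.9 kcal/mol around the barrier at B3LYP-D3(BJ)/def2-SVP with the class's median added, as in eight of ten or more of these steps. For this step too the sum came within the allowance: 16.9 kcal/mol, 0.6 kcal/mol from its barrier at ωB97M-V/def2-TZVP.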